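We start with what sits where in `F[C:6]([CH:5]=[CH2:1])=[CH2:7].C/[N:4]=[CH:8]/C1OCCO1>>C[N:4]1[CH2:1][CH:5]=[C:6](F)[CH2:7][C@@H:8]1C1OCCO1`. Fluorine stands on C6, which is bonded to C5 and to the methylene carbon C7, and C5 in turn carries the methylene carbon C1. On the other molecule, N4 bears a methyl group, and C8 bears a hydrogen and a dioxolane ring. The step drawn here, read from left to right, is a hetero-Diels-Alder reaction of a diene with a heterodienophile. Reading the two sides against each other, C7-C8 and C1-N4 are the two new bonds, and the product holds a six-membered ring through N4, C1, C5, C6, C7 and C8. C5-C6 gains double-bond character, while C1-C5, C6-C7 and C8-N4 each drop to a single bond. The transition state on this path is endo, with the reacting atoms in a ring of six atoms.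

How high is the climb, and how far down does the path end? The forecaster reasoned that an imine with only a methyl group on nitrogen and no acid present would be a poor partner. It expected the fluorine to matter little to the barrier because C6 forms no new bond. It expected the dioxolane ring to activate C8 slightly. The forecaster concluded that the barrier would be higher than for an activated partner. The forecaster expected a downhill reaction that releases less energy than an all-carbon case because the carbon-nitrogen pi bond should be strong.

To put numbers on the board we fix a convention: the setting, unless another is named: electronic energy, ωB97M-V/def2-TZVP//B3LYP-D3(BJ)/def2-SVP, the gas phase, with a barrier measured from the separated molecules. The calculation finds a barrier of 25.0 kcal/mol above the separated molecules, in electronic energy at ωB97M-V/def2-TZVP//B3LYP-D3(BJ)/def2-SVP in the gas phase. The blind forecast of 26.0 kcal/mol for the barrier in electronic energy above the separated molecules at ωB97M-V/def2-TZVP//B3LYP-D3(BJ)/def2-SVP in the gas phase was 1.0 kcal/mol too high, which counts as a hit.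

Now we change the kind of energy and keep the saddle point. Adding the vibrational ground state brings us to a barrier of 27.1 kcal/mol above the separated molecules, in electronic energy with zero-point energy at ωB97M-V/def2-TZVP//B3LYP-D3(BJ)/def2-SVP in the gas phase. Next on the board comes a barrier of 26.1 kcal/mol above the separated molecules, in enthalpy at ωB97M-V/def2-TZVP//B3LYP-D3(BJ)/def2-SVP in the gas phase. The free energy enters with a barrier of 41.5 kcal/mol above the separated molecules, in free energy (harmonic, 1 atm) at ωB97M-V/def2-TZVP//B3LYP-D3(BJ)/def2-SVP in the gas phase. Treating the low modes differently, we write down a barrier of 41.5 kcal/mol above the separated molecules, in free energy (low modes after Grimme, 1 atm) at ωB97M-V/def2-TZVP//B3LYP-D3(BJ)/def2-SVP in the gas phase. A standard state is the reference concentration at which a free energy is quoted, and for dissolved species that is unit molarity, with each species counted at that concentration. On that reference we have a barrier of 39.6 kcal/mol above the separated molecules, in free energy (harmonic, 1 M) at ωB97M-V/def2-TZVP//B3LYP-D3(BJ)/def2-SVP in the gas phase. The same reference with the Grimme treatment yields a barrier of 39.6 kcal/mol above the separated molecules, in free energy (low modes after Grimme, 1 M) at ωB97M-V/def2-TZVP//B3LYP-D3(BJ)/def2-SVP in the gas phase.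

Now we hold the geometries fixed and change the level. The barrier in electronic energy above the separated molecules in the gas phase, always with the saddle point and the minima on both sides as optimised at B3LYP-D3(BJ)/def2-SVP, comes to 17.2 kcal/mol at B3LYP-D3(BJ)/def2-SVP, 15.6 kcal/mol at PBE0-D3(BJ)/def2-SVP, 20.5 kcal/mol at PBE0-D3(BJ)/def2-TZVP, 20.8 kcal/mol at ωB97X-D/def2-SVP and 25.0 kcal/mol at ωB97M-V/def2-TZVP. We take the shifts against the geometry's own level one at a time. Set against B3LYP-D3(BJ)/def2-SVP, PBE0-D3(BJ)/def2-SVP//B3LYP-D3(BJ)/def2-SVP lowers the barrier, counted from the separated molecules, by 1.6 kcal/mol; both barriers are in electronic energy in the gas phase. Then, set against B3LYP-D3(BJ)/def2-SVP, PBE0-D3(BJ)/def2-TZVP//B3LYP-D3(BJ)/def2-SVP raises the barrier, counted from the separated molecules, by 3.3 kcal/mol; both barriers are in electronic energy in the gas phase. And set against B3LYP-D3(BJ)/def2-SVP, ωB97X-D/def2-SVP//B3LYP-D3(BJ)/def2-SVP raises the barrier, counted from the separated molecules, by 3.6 kcal/mol; both barriers are in electronic energy in the gas phase.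

Where does the step lead? The path ends with a reaction energy of -30.2 kcal/mol between the minima at the two ends of the path, in electronic energy at ωB97M-V/def2-TZVP//B3LYP-D3(BJ)/def2-SVP in the gas phase. The geometry's own level has a reaction energy of -30.0 kcal/mol between the minima at the two ends of the path, in electronic energy at B3LYP-D3(BJ)/def2-SVP in the gas phase. The two sides show a reaction energy of -35.8 kcal/mol between the separate, relaxed molecules of the two sides, in electronic energy at ωB97M-V/def2-TZVP//B3LYP-D3(BJ)/def2-SVP in the gas phase. The blind forecast of -27.0 kcal/mol for the reaction energy in electronic energy between the separate, relaxed molecules of the two sides at ωB97M-V/def2-TZVP//B3LYP-D3(BJ)/def2-SVP in the gas phase was 8.8 kcal/mol too high.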